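Question: which bonds change in `C[n:5]1[n:9][n:1][c:8](CC2OCCO2)[n:2]1>>C[N-:5][N+:2]#[C:8]CC1OCCO1.[N:9]#[N:1]`, and what barrier does this step have?

As drawn, from left to right, this step is a loss of dinitrogen from a 2,5-disubstituted tetrazole to a nitrile imine.

N5 carries a methyl group. C8 carries a methylene group, and that methylene group joins C8 to the acetal carbon of a dioxolane ring, a five-membered ring of three carbons and two oxygens. N9, N1 and N2 carry no substituent. The tetrazole `C[n:5]1[n:9][n:1][c:8](CC2OCCO2)[n:2]1` is a five-membered ring of four nitrogens and one carbon. Read round from the methyl-bearing nitrogen, its atoms run N5, N9, N1, C8, N2 and back to N5. N5 and C8 therefore have N2 between them on one side, and N9 and N1 on the other.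

Two bonds break: C8-N1 and N5-N9. These two breaks cut the ring open and release N9 and N1 as a pair, still bonded to each other. That pair is `[N:9]#[N:1]`, and N9-N1 rises to a triple bond. The rest of the ring stays as an open chain, `C[N-:5][N+:2]#[C:8]CC1OCCO1`, held together by the bond between N5 and N2, which stands on both sides of the arrow. In this chain C8-N2 rises to a triple bond. C8 now has two neighbours, N2 and the methylene carbon. N2 bears a formal positive charge, and N5 bears a formal negative charge beside its methyl group. The dioxolane ring stands unchanged on both sides.

On geometries from B3LYP-D3(BJ)/def2-SVP throughout: electronic energies in the gas phase, with barriers from the reactant at its lowest located minimum.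

At B3LYP/def2-SVP this step's barrier is 44.2 kcal/mol, at B3LYP-D3(BJ)/def2-SVP 42.7 kcal/mol: a move by -1.5 kcal/mol.

Its class, 125 steps computed alike, has a median of 0.0 kcal/mol for that change, with eight of ten from -0.5 kcal/mol to +0.2 kcal/mol: this step lies under the lower end of that span.

The class's median move, 0.0 kcal/mol, is small: what counts on a next step of this class computed alike is the allowance: the barrier at B3LYP/def2-SVP with the median added came within 0.5 kcal/mol of the barrier at B3LYP-D3(BJ)/def2-SVP in eight of ten or more of these steps.

This step's own sum, 44.2 kcal/mol, misses its barrier at B3LYP-D3(BJ)/def2-SVP by 1.5 kcal/mol: more than the allowance.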